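Let us start with what sits on the reacting atoms. In `CS/[CH:7]=[CH:6]/[CH:3]=[CH2:9]` a methylthio group sits on C7, at one end of a chain of four carbons, and the other end, C9, is a methylene end. In `CO/[CH:4]=[CH:5]/C=O` a methoxy group sits on C4 and a formyl group sits on C5. We write the step as `CS/[CH:7]=[CH:6]/[CH:3]=[CH2:9].CO/[CH:4]=[CH:5]/C=O>>CO[C@@H:4]1[C@@H:7](SC)[CH:6]=[CH:3][CH2:9][C@H:5]1C=O`. The step drawn here, read from left to right, is a Diels-Alder reaction. The new bonds are C9-C5 and C7-C4, and they close a ring of six carbons in the product. C3-C6 rises to a double bond, while C9-C3, C6-C7 and C5-C4 each drop to a single bond.

From the structures one would expect the methylthio group to make the diene a better nucleophile. That alone should lower the barrier. The forecaster reasoned that the methoxy group on C4 should blunt the electrophilicity of the enal. It also mistook C7 and C4 for the two most electron-rich centres, when the donor groups in fact make C9 and C5 the electron-rich ends, and so it reasoned that joining C7 to C4 would push the barrier up. The forecaster concluded that the barrier should exceed that of a simple diene with an enal. For the reaction energy, the forecaster reasoned that two pi bonds becoming two sigma bonds should release a great deal. It expected the lost conjugation of the methylthio and methoxy groups to trim that gain. It expected three neighbouring substituents on the ring to trim it further.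

Before we write any number on the board, we agree on how to read it: unless the sentence names something else, read every energy as electronic energy at ωB97M-V/def2-TZVP on geometries from B3LYP-D3(BJ)/def2-SVP in the gas phase and every barrier as measured from the separated molecules. The path computed for this step runs through the endo saddle point. How high is the saddle point? The calculation gives a 23.1 kcal/mol barrier in electronic energy above the separated molecules at ωB97M-V/def2-TZVP//B3LYP-D3(BJ)/def2-SVP in the gas phase. The blind forecast of 24.0 kcal/mol for the barrier in electronic energy above the separated molecules at ωB97M-V/def2-TZVP//B3LYP-D3(BJ)/def2-SVP in the gas phase was 0.9 kcal/mol too high, which counts as a hit.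

Now, where do we start the count? The two partners can also rest together in a complex at the reactant end of the path. From that minimum we get a 26.9 kcal/mol barrier in electronic energy above the complex of the two partners at ωB97M-V/def2-TZVP//B3LYP-D3(BJ)/def2-SVP in the gas phase. We put the same question to the method that made the geometries. Counted from the complex of the two partners the barrier in electronic energy at B3LYP-D3(BJ)/def2-SVP in the gas phase is 7.2 kcal/mol higher than counted from the separated molecules. The depth of the complex is no sharp number here: in a double-zeta basis close partners borrow each other's basis functions, and that lowers both the complex and the transition state by a few kcal/mol against the separated molecules.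

Next we hold the structures still and change the method. In one line, keeping the structures of the saddle point and of the minima on both sides as B3LYP-D3(BJ)/def2-SVP gave them, the barrier in electronic energy above the separated molecules in the gas phase is 15.7 kcal/mol at B3LYP-D3(BJ)/def2-SVP, 19.4 kcal/mol at M06-2X/6-311+G(d,p), 17.4 kcal/mol at M06-2X/6-31G(d), 22.4 kcal/mol at M06-2X/def2-TZVP and 23.1 kcal/mol at ωB97M-V/def2-TZVP. We read each shift against the method of the geometries. Going from B3LYP-D3(BJ)/def2-SVP to M06-2X/6-31G(d)//B3LYP-D3(BJ)/def2-SVP, in electronic energy in the gas phase, raises the barrier, counted from the separated molecules, by 1.7 kcal/mol. With the next basis set, going from B3LYP-D3(BJ)/def2-SVP to M06-2X/6-311+G(d,p)//B3LYP-D3(BJ)/def2-SVP, in electronic energy in the gas phase, raises the barrier, counted from the separated molecules, by 3.7 kcal/mol. With the third, going from B3LYP-D3(BJ)/def2-SVP to M06-2X/def2-TZVP//B3LYP-D3(BJ)/def2-SVP, in electronic energy in the gas phase, raises the barrier, counted from the separated molecules, by 6.7 kcal/mol.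

The medium comes last, with two continuum models for each of two solvents. At B3LYP-D3(BJ)/def2-SVP, in electronic energy, a conductor-like polarizable continuum model of toluene in place of the gas phase raises the barrier, counted from the separated molecules, by 2.2 kcal/mol, and at B3LYP-D3(BJ)/def2-SVP, in electronic energy, the SMD (solvation model based on density) continuum model of toluene in place of the gas phase raises the barrier, counted from the separated molecules, by 2.4 kcal/mol. At B3LYP-D3(BJ)/def2-SVP, in electronic energy, a conductor-like polarizable continuum model of acetonitrile in place of the gas phase raises the barrier, counted from the separated molecules, by 4.0 kcal/mol, and at B3LYP-D3(BJ)/def2-SVP, in electronic energy, the SMD (solvation model based on density) continuum model of acetonitrile in place of the gas phase raises the barrier, counted from the separated molecules, by 3.9 kcal/mol.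

Finally, we follow the step down to the ring. The step comes with a reaction energy of -35.8 kcal/mol in electronic energy between the separate, relaxed molecules of the two sides at ωB97M-V/def2-TZVP//B3LYP-D3(BJ)/def2-SVP in the gas phase. The blind forecast of -32.0 kcal/mol for the reaction energy in electronic energy between the separate, relaxed molecules of the two sides at ωB97M-V/def2-TZVP//B3LYP-D3(BJ)/def2-SVP in the gas phase was 3.8 kcal/mol too high. The path has a reaction energy of -29.6 kcal/mol in electronic energy between the minima at the two ends of the path at ωB97M-V/def2-TZVP//B3LYP-D3(BJ)/def2-SVP in the gas phase. The same path shows a reaction energy of -23.9 kcal/mol in electronic energy between the minima at the two ends of the path at B3LYP-D3(BJ)/def2-SVP in the gas phase.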